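`C=C[N:5]=[N+:3]=[N-:9].FC(F)(F)C[C:2]#[CH:8]>>C=C[n:5]1[n:3][n:9][cH:8][c:2]1CC(F)(F)F` and `C=C[N:5]=[N+:3]=[N-:9].CCOC[C:2]#[CH:8]>>C=C[n:5]1[n:3][n:9][cH:8][c:2]1COCC`.

The two reactions shown share their class: either one, taken from left to right as drawn, is a 1,3-dipolar cycloaddition of an azide to an alkyne.

A single group changes from one reaction to the other: the trifluoromethyl member carries a trifluoromethyl group where the ethoxy member carries an ethoxy group. In each member the left-hand side holds two molecules. One is vinyl azide, a chain of three nitrogen atoms in which N5 bears the vinyl group, N3 stands in the middle and N9 is the terminal atom. The other is a terminal alkyne, with hydrogen on C8 and a methylene carbon on C2. The right-hand side is one molecule, built on a five-membered ring of three nitrogen atoms and two carbon atoms. Two bonds stand on the right-hand side that are absent on the left, N5-C2 and N9-C8, and they close the ring through the sequence N5, N3, N9, C8, C2. No bond between the labelled atoms is gone: C2-C8, drawn as a triple bond on the left, and N3-N9 both remain as ring bonds. The changed group sits on the methylene carbon, one atom away from C2, on both sides: on the left beside the triple bond, and on the right beside the ring atom C2, which is bonded to N5.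

Structures are not part of the comparison: reactants and products are those optimised at B3LYP-D3(BJ)/def2-SVP for both levels; lower means more negative or less positive, and a lower member is named only where the two differ by more than 1.0 kcal/mol; the reaction energies compared are electronic ones, for the gas phase; right-hand side less left-hand side, taken between the separate, relaxed molecules of the two sides: that is either member's reaction energy. The trifluoromethyl member's reaction energy at B3LYP-D3(BJ)/def2-SVP amounts to -72.3 kcal/mol, the ethoxy member's to -74.7 kcal/mol; the difference comes to 2.4 kcal/mol, and the lower value belongs to the ethoxy member. At B3LYP-D3(BJ)/def2-TZVP the reaction energy of the trifluoromethyl member is -64.0 kcal/mol and that of the ethoxy member -66.3 kcal/mol; the two differ by 2.3 kcal/mol, with the ethoxy member the lower. The difference, the ethoxy member's reaction energy less the trifluoromethyl member's, is what a formal exchange would cost or give: the ethoxy member's reaction forwards together with the trifluoromethyl member's backwards. As the level changes, the trifluoromethyl member's reaction energy shifts by +8.3 kcal/mol, the ethoxy member's by +8.4 kcal/mol; the difference was -2.4 kcal/mol and becomes -2.3 kcal/mol: a change of 0.1 kcal/mol. For 420 pairs from 327 reactions of the class, by size, reaction energies shift by 8.3 kcal/mol in the median and differences change by 0.5 kcal/mol; eight in ten differences change by no more than 0.9 kcal/mol; for the 264 pairs that can be ranked at B3LYP-D3(BJ)/def2-SVP, the ranking at B3LYP-D3(BJ)/def2-TZVP is the same in 236, reversed in none and too close to call in 28; that count includes this pair. Looking ahead to the next pair of this class, estimate the difference at B3LYP-D3(BJ)/def2-TZVP by the one at B3LYP-D3(BJ)/def2-SVP; eight times out of ten the two lie within 0.9 kcal/mol; the ranking is kept in 236 of 264 ranked pairs; the 0.5 kcal/mol of a difference compares with 8.3 kcal/mol for a reaction energy on its own: at least double; the accuracy of either level is not what these counts test. Held against that rule, this pair's difference changes by 0.1 kcal/mol, within the rule's 0.9 kcal/mol; the ranking is the same both times: the ethoxy member lies lower at B3LYP-D3(BJ)/def2-SVP and at B3LYP-D3(BJ)/def2-TZVP.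

How often such an estimate holds was counted on some computed cases of the class; for further cases it may hold less often.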